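Student: In `CCO[C@H](C)O` the ethyl group sits on one oxygen and in the products it sits on the other; what does the saddle point of that step look like?

Which of the bonds around the ethyl carbon has changed further at the saddle point, the one being given up or the one being made? Let us read the structures and then ask the calculation. The labelled reaction is `C[CH2:1][O:6][C@H:4](C)[OH:5]>>C[CH:4]=[O:6].C[CH2:1][OH:5]`. In the reactant, C4 carries a methyl group, a hydrogen and two oxygens: O6, which holds the ethyl group through C1, and the hydroxyl oxygen O5. In the products, `C[CH:4]=[O:6]` keeps C4 and O6, and `C[CH2:1][OH:5]` holds C1 and O5. So the bond C1-O6 breaks, the bond C4-O5 breaks, and C1-O5 forms as a new bond. The bond C4-O6 rises to a double bond. The hydrogen on O5 stays where it is. The reacting atoms C1, O6, C4 and O5 form a ring of four atoms at the transition state.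

That leaves three questions. How long are the changing bonds at the saddle point? How far has each come? How high is the climb, and what does the way back cost?

The RGD1 data set gives the saddle point and the energies: electronic energies at B3LYP-D3/TZVP in the gas phase, each side as the set optimised it, each molecule on its own. Ours, on the set's geometries, are the bond orders (Wiberg, IAO basis) and the IAO charges, at B3LYP-D3(BJ)/def2-SVP. The set assigned the saddle point to this reaction with a trained classifier, and it reports no path followed from it at a DFT level.

On the lengths, the optimised saddle point has 2.13 Å for C1-O5 and 2.31 Å for C1-O6 and 1.55 Å for C4-O5 at the transition state. For the two bonds at the ethyl carbon there is a C1-O6 bond order of 0.35, next to a C1-O5 bond order of 0.37. Counted as shares, C1-O6 stands at 63% of its change in bond order, and C1-O5 stands at 37% of its change in bond order. On the two bonds at the ethyl carbon: at the transition state, C1-O5 is less advanced than C1-O6.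

What of the two bonds at C4? For the hydroxyl side, C4-O5 stands at 24% of its change in bond order at the transition state, and at the transition state, C4-O5 is less advanced than C1-O6. The bond to the other oxygen shows a C4-O6 bond order of 1.25 at the transition state.

Where does the saddle point stand between the two sides? Here on average the three forming and breaking bonds stand at 41% of their change in bond order, and this is a central transition state.

Now the energies. Computed for this four-membered arrangement is a barrier above the reactant that comes to 71.1 kcal/mol. Comparing the two sides yields a 10.0 kcal/mol reaction energy. For the way back, the two product molecules face a reverse barrier of 61.2 kcal/mol above the separate products.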